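Which bonds have to be made and broken in `COC(OC)[C:2]1=[C:7](Cl)[C:1](=O)[C:4](=[O:3])[N:9]1C>>COC(OC)/[C:2]([C:7](Cl)=[C:1]=O)=[N:9]\C.[C-:4]#[O+:3]`? The step drawn here, read from left to right, is a loss of carbon monoxide from a pyrrole-2,3-dione to an imidoylketene. Two bonds have to break, N9-C4 and C4-C1, and no new bond forms between separate atoms. The reactant is a five-membered ring of N9, C2, C7, C1 and C4, with a double bond between C2 and C7. C1 and C4 are neighbouring carbonyl carbons: C1 carries an unlabelled oxygen and C4 carries O3. N9 bears a methyl group, C2 a dimethoxymethyl group, and C7 a chlorine atom. Breaking both ring bonds at C4 releases C4 and O3 as carbon monoxide, and C4-O3 rises to a triple bond, drawn with a negative formal charge on C4 and a positive one on O3. The remaining atoms form an open chain with C2 between N9 and C7. N9-C2 rises to a double bond, which makes an imine unit. C7-C2 drops to a single bond, and C1-C7 rises to a double bond, which makes C1 the central carbon of the ketene unit.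

Every barrier is taken from the reactant at its lowest located minimum; nothing was optimised in a solvent model: the gas-phase geometries are kept, and the energy in such a model is computed on them as they are; one level serves throughout, B3LYP-D3(BJ)/def2-SVP, and the energies are electronic. For this step a barrier of 52.9 kcal/mol in the gas phase stands beside one of 55.4 kcal/mol in a conductor-like polarizable continuum model of toluene: the change of medium shifts the barrier by +2.5 kcal/mol. Across the 245 steps counted in this class, the median of the shifts is +2.8 kcal/mol, and +2.1 kcal/mol to +3.2 kcal/mol is the span of eight in ten; this step belongs to those counted and lies within that span. As for a further step of this class, the barrier in the conductor-like model of toluene is estimated as the one in the gas phase plus 2.8 kcal/mol; that estimate has a margin of 0.7 kcal/mol, the span's greatest distance from the median; the margin is as wide as the shift scatters in the class and says nothing of a model's accuracy. With this step's own numbers the rule reads 52.9 kcal/mol plus 2.8 kcal/mol, or 55.7 kcal/mol; the calculation in the conductor-like model of toluene gives 55.4 kcal/mol; the gap, 0.3 kcal/mol, lies inside the margin; had nothing been added, 2.5 kcal/mol would lie between the two.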